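`CCC[C@:8]12[CH:6]=[CH:3][C@H:11]([CH2:10][CH2:5]1)[C:7](C#N)=[C:4]2C#N`

I start at the propyl group. It sits on C8, a bridgehead. The other bridgehead, C11, carries a hydrogen. Three bridges join these two atoms: C6 and C3 with a double bond between them, C4 and C7 with a double bond between them, and the saturated pair C5 and C10. C4 and C7 each bear a cyano group, and each stands next to a bridgehead: C4 on C8, C7 on C11. I write the step down: `CCC[C@:8]12[CH:6]=[CH:3][C@H:11]([CH2:10][CH2:5]1)[C:7](C#N)=[C:4]2C#N>>CCC[c:8]1[cH:6][cH:3][cH:11][c:7](C#N)[c:4]1C#N.[CH2:10]=[CH2:5]`.

Now I read off the change. C8-C5 and C11-C10 break. C5 and C10 leave as ethene, `C=C`. The six-membered ring that remains carries the propyl group and both cyano groups, `CCCc1cccc(C#N)c1C#N`. As drawn, from left to right, this step is a retro-Diels-Alder loss of an alkene from a bicyclooctadiene to an arene.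

Next I turn to the saddle point. I take its structure and the minima on both sides as optimised at B3LYP-D3(BJ)/def2-SVP. Every other level here is a single point on those structures. The level is B3LYP-D3(BJ)/def2-SVP in the gas phase and the energies are given in electronic energy, unless something else is named; a barrier is counted from the reactant at its lowest located minimum. Two questions are open. What does each other level do to the barrier? And how high is the barrier at each level?

I take the shifts one level at a time. Set against B3LYP-D3(BJ)/def2-SVP, M06-2X/def2-TZVP//B3LYP-D3(BJ)/def2-SVP raises the barrier, counted from the reactant at its lowest located minimum, by 3.2 kcal/mol, both in electronic energy in the gas phase. Next, set against B3LYP-D3(BJ)/def2-SVP, ωB97M-V/def2-TZVP//B3LYP-D3(BJ)/def2-SVP raises the barrier, counted from the reactant at its lowest located minimum, by 6.3 kcal/mol, both in electronic energy in the gas phase. And for the remaining level, set against B3LYP-D3(BJ)/def2-SVP, ωB97X-D/def2-TZVP//B3LYP-D3(BJ)/def2-SVP raises the barrier, counted from the reactant at its lowest located minimum, by 6.5 kcal/mol, both in electronic energy in the gas phase.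

I have the shifts, and now I want the heights, in the same order of levels, with the geometry's own level at the head. Keeping the structures of the saddle point and of the minima on both sides as B3LYP-D3(BJ)/def2-SVP gave them, the barrier in electronic energy above the reactant at its lowest located minimum in the gas phase is 28.1 kcal/mol at B3LYP-D3(BJ)/def2-SVP, 31.3 kcal/mol at M06-2X/def2-TZVP, 34.4 kcal/mol at ωB97M-V/def2-TZVP and 34.6 kcal/mol at ωB97X-D/def2-TZVP.

What separates the two sides of the step? The calculation gives a reaction energy in electronic energy between the separate, relaxed molecules of the two sides at B3LYP-D3(BJ)/def2-SVP in the gas phase that comes to 0.4 kcal/mol. Next comes a reaction energy in electronic energy between the separate, relaxed molecules of the two sides at M06-2X/def2-TZVP//B3LYP-D3(BJ)/def2-SVP in the gas phase that comes to 0.7 kcal/mol. Then I have a reaction energy in electronic energy between the separate, relaxed molecules of the two sides at ωB97M-V/def2-TZVP//B3LYP-D3(BJ)/def2-SVP in the gas phase that comes to 3.9 kcal/mol. I close with a reaction energy in electronic energy between the separate, relaxed molecules of the two sides at ωB97X-D/def2-TZVP//B3LYP-D3(BJ)/def2-SVP in the gas phase that comes to 1.8 kcal/mol.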